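`C[CH2:8][OH:9].C1CC1[C:1](C1CC1)=[O:3]>>C[CH:8]=[O:9].C1CC1[CH:1](C1CC1)[OH:3]`

`C[CH2:8][OH:9].Clc1ccccc1[C:1](C1CC1)=[O:3]>>C[CH:8]=[O:9].Clc1ccccc1[C@@H:1](C1CC1)[OH:3]`

Each of the two reactions drawn here, read from left to right, is an uncatalysed transfer of two hydrogens from an alcohol to a carbonyl group.

The single change between the two structures is one group on the carbonyl carbon C1: the cyclopropyl member carries a cyclopropyl ring there, and the 2-chlorophenyl member carries a benzene ring with a chlorine on the ring carbon next to the one bonded to C1. This varied group stands directly on C1, an atom that gains a bond, while the chlorine of the 2-chlorophenyl member lies further off. The second substituent on C1 is a cyclopropyl ring in both members, and C1 is joined to O3 by a double bond. The partner in both reactions is ethanol, in which C8 bears a methyl group, the hydrogen H8 and the oxygen O9, and O9 bears the hydrogen H9. Two bonds form and two break, in the same way in both members. H8-C8 breaks and H8-C1 forms, so H8 passes from carbon to carbon. O9-H9 breaks and H9-O3 forms, so H9 passes from oxygen to oxygen. C8-O9 rises to a double bond, and C1-O3 drops to a single bond. The products are acetaldehyde and a secondary alcohol, whose carbon C1 bears the former H8 and the hydroxyl group O3-H9. In the 2-chlorophenyl member, C1 of this alcohol is a stereocentre, drawn in one configuration.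

The kind of energy and the medium stay the same throughout: electronic energy, in the gas phase; a gap is called only where it is larger than 1.0 kcal/mol; the geometries come from B3LYP-D3(BJ)/def2-SVP for both levels; a barrier means, for both members, the height above the separated molecules. For the cyclopropyl member the barrier at M06-2X/def2-TZVP is 30.7 kcal/mol, for the 2-chlorophenyl member it is 26.3 kcal/mol, a gap of 4.4 kcal/mol with the 2-chlorophenyl member as the lower. The cyclopropyl member comes to a barrier of 31.7 kcal/mol at ωB97M-V/def2-TZVP, the 2-chlorophenyl member to one of 27.3 kcal/mol; between the two lies a gap of 4.4 kcal/mol, the 2-chlorophenyl member being the lower. With the change of level the cyclopropyl member's barrier moves by +1.0 kcal/mol and the 2-chlorophenyl member's by +1.0 kcal/mol; the gap, the 2-chlorophenyl member's barrier less the cyclopropyl member's, stays at -4.4 kcal/mol: unchanged to the tenth. With 271 pairs of 267 reactions of this class counted, the sizes of the moves have these medians: 1.2 kcal/mol for a barrier, 0.2 kcal/mol for a gap; for eight of ten gaps the move is 0.3 kcal/mol or less; the order that is called at M06-2X/def2-TZVP, in 144 pairs, stands at ωB97M-V/def2-TZVP in 133, is turned round in none and is too close to call in 11; this pair is among those counted. With a further pair of the class in view, the gap at M06-2X/def2-TZVP stands for the gap at ωB97M-V/def2-TZVP, give or take 0.3 kcal/mol in eight cases of ten; a barrier by itself moves by 1.2 kcal/mol in the median, at least twice as far as a gap (0.2 kcal/mol); none of these numbers says how accurate either level is. This pair's own move of the gap, 0.0 kcal/mol, lies within the 0.3 kcal/mol that covers eight cases of ten; the order of the two holds, with the 2-chlorophenyl member the lower at M06-2X/def2-TZVP as at ωB97M-V/def2-TZVP.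

How often such an estimate holds was counted on some computed cases of the class; for further cases it may hold less often.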